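I keep seeing different barriers quoted for one and the same step, so which number is the barrier?

Let us take it slowly, starting from the step as drawn, `c1ccc(OC[C@:4]2([Cl:8])[N:9]=[N:3]2)cc1>>c1ccc(OC[C:4][Cl:8])cc1.[N:9]#[N:3]`. Two bonds have to break, C4-N9 and C4-N3, and no new bond between separate atoms has to form. The reactant holds a three-membered ring of one carbon and two nitrogens. When that ring opens, C4 keeps Cl8 and the methylene that carries the phenoxy group. N9-N3, drawn double in the ring, is drawn triple in the product. As drawn, from left to right, this step is a loss of dinitrogen from a diazirine to a carbene.

All the numbers you have seen can belong to one saddle point. What we have to settle is this. How high does that saddle point stand above the reactant? What becomes of the height when bare electronic energy gives way to other kinds of energy? And what becomes of it when the geometries stay and the level of theory changes?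

We need a convention before any number. What follows is electronic energy at ωB97M-V/def2-TZVP on geometries from B3LYP-D3(BJ)/def2-SVP in the gas phase wherever nothing else is named, with each barrier counted from the reactant at its lowest located minimum. On that footing, the step has a 33.3 kcal/mol barrier in electronic energy above the reactant at its lowest located minimum at ωB97M-V/def2-TZVP//B3LYP-D3(BJ)/def2-SVP in the gas phase.

Now walk through the kinds of energy, one at a time. Zero-point energy is the vibrational energy that a molecule keeps even in its lowest vibrational state. With that term included, the calculation arrives at a 30.9 kcal/mol barrier in electronic energy with zero-point energy above the reactant at its lowest located minimum at ωB97M-V/def2-TZVP//B3LYP-D3(BJ)/def2-SVP in the gas phase. Enthalpy comes next, as a 31.2 kcal/mol barrier in enthalpy above the reactant at its lowest located minimum at ωB97M-V/def2-TZVP//B3LYP-D3(BJ)/def2-SVP in the gas phase. Then comes free energy, with a 30.6 kcal/mol barrier in free energy (harmonic, 1 atm) above the reactant at its lowest located minimum at ωB97M-V/def2-TZVP//B3LYP-D3(BJ)/def2-SVP in the gas phase. Another treatment of the low modes brings a 30.6 kcal/mol barrier in free energy (low modes after Grimme, 1 atm) above the reactant at its lowest located minimum at ωB97M-V/def2-TZVP//B3LYP-D3(BJ)/def2-SVP in the gas phase. The other standard state, in the harmonic treatment, brings a 30.6 kcal/mol barrier in free energy (harmonic, 1 M) above the reactant at its lowest located minimum at ωB97M-V/def2-TZVP//B3LYP-D3(BJ)/def2-SVP in the gas phase. Both changes at once bring a 30.6 kcal/mol barrier in free energy (low modes after Grimme, 1 M) above the reactant at its lowest located minimum at ωB97M-V/def2-TZVP//B3LYP-D3(BJ)/def2-SVP in the gas phase.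

Now keep the geometries and change the level of theory. The barrier in electronic energy above the reactant at its lowest located minimum in the gas phase, always with the saddle point and the minima on both sides as optimised at B3LYP-D3(BJ)/def2-SVP, comes to 33.5 kcal/mol at B3LYP-D3(BJ)/def2-SVP, 32.2 kcal/mol at B3LYP-D3(BJ)/6-31G(d), 34.7 kcal/mol at PBE0-D3(BJ)/def2-TZVP, 40.6 kcal/mol at ωB97X-D/def2-SVP and 33.3 kcal/mol at ωB97M-V/def2-TZVP. Each of the others can be set against the level of the geometries. For the change of basis, in electronic energy in the gas phase, the change from B3LYP-D3(BJ)/def2-SVP to B3LYP-D3(BJ)/6-31G(d)//B3LYP-D3(BJ)/def2-SVP lowers the barrier, counted from the reactant at its lowest located minimum, by 1.3 kcal/mol. For the next functional, in electronic energy in the gas phase, the change from B3LYP-D3(BJ)/def2-SVP to PBE0-D3(BJ)/def2-TZVP//B3LYP-D3(BJ)/def2-SVP raises the barrier, counted from the reactant at its lowest located minimum, by 1.2 kcal/mol. For the last one, in electronic energy in the gas phase, the change from B3LYP-D3(BJ)/def2-SVP to ωB97X-D/def2-SVP//B3LYP-D3(BJ)/def2-SVP raises the barrier, counted from the reactant at its lowest located minimum, by 7.1 kcal/mol.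

Where does the step lead, with `Cl[C]COc1ccccc1` and `N#N` as products? The step has a reaction energy of 7.2 kcal/mol in electronic energy between the minima at the two ends of the path at B3LYP-D3(BJ)/def2-SVP in the gas phase. It also has a reaction energy of 2.6 kcal/mol in electronic energy between the minima at the two ends of the path at ωB97M-V/def2-TZVP//B3LYP-D3(BJ)/def2-SVP in the gas phase.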